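`C[Si](C)(C)[C:2]([C@@H:3](F)[CH2:7][CH:1]=[CH2:9])=[CH2:6]`

A: Take the ring of six reacting atoms at the saddle point, C6, C2, C3, C7, C1 and C9, in this step: `C[Si](C)(C)[C:2]([C@@H:3](F)[CH2:7][CH:1]=[CH2:9])=[CH2:6]>>C[Si](C)(C)/[C:2](=[CH:3]\F)[CH2:6][CH2:9][CH:1]=[CH2:7]`. Its shape is a chair.

B: What can we read from the structures before any energy enters?

A: In the reactant, C2 carries the trimethylsilyl group and is doubly bonded to the methylene end C6. Its neighbour C3 carries the fluorine and the chain of C7, C1 and C9, which ends in a double bond. C9-C6 forms and C7-C3 breaks. C1-C7 rises to a double bond, and so does C3-C2. C9-C1 drops to a single bond, and so does C2-C6. In the product, C2 keeps the silicon group and is doubly bonded to C3, which bears the fluorine and a hydrogen. C6 and C9 link C2 to C1, and C7 is the new methylene end. The step drawn here, read from left to right, is a Cope rearrangement.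

B: Where was the geometry found?

A: The saddle point and the minima on both sides were optimised at B3LYP-D3(BJ)/def2-SVP in the gas phase. Every other level is a single point on those geometries.

B: Then what stays open is a matter of numbers. How high is the barrier at each level? How far does each value lie from the one at the geometry's own level? Where does the product stand against the reactant?

A: Start with the level of the geometry. What follows is electronic energy at B3LYP-D3(BJ)/def2-SVP in the gas phase, with each barrier counted from the reactant at its lowest located minimum, wherever nothing else is named. The calculation has a barrier of 31.8 kcal/mol at B3LYP-D3(BJ)/def2-SVP in the gas phase, in electronic energy, above the reactant at its lowest located minimum.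

B: And the level that differs from that one in its basis set alone?

A: That single point yields a barrier of 31.3 kcal/mol at B3LYP-D3(BJ)/6-31G(d)//B3LYP-D3(BJ)/def2-SVP in the gas phase, in electronic energy, above the reactant at its lowest located minimum.

B: What comes from the next level, on that same basis set?

A: Here the step has a barrier of 34.4 kcal/mol at M06-2X/6-31G(d)//B3LYP-D3(BJ)/def2-SVP in the gas phase, in electronic energy, above the reactant at its lowest located minimum.

B: Then the remaining pair of levels, which differ from each other in basis set.

A: The first of them yields a barrier of 36.9 kcal/mol at ωB97X-D/def2-SVP//B3LYP-D3(BJ)/def2-SVP in the gas phase, in electronic energy, above the reactant at its lowest located minimum. The second yields a barrier of 37.2 kcal/mol at ωB97X-D/def2-TZVP//B3LYP-D3(BJ)/def2-SVP in the gas phase, in electronic energy, above the reactant at its lowest located minimum.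

B: Now the two ends of the step. What do reactant and product look like side by side?

A: Each side holds two carbon-carbon double bonds. For the geometry's own level, the calculation assigns a -0.2 kcal/mol reaction energy at B3LYP-D3(BJ)/def2-SVP in the gas phase, in electronic energy, between the reactant and the product, each at its lowest located minimum. Next comes a 0.1 kcal/mol reaction energy at B3LYP-D3(BJ)/6-31G(d)//B3LYP-D3(BJ)/def2-SVP in the gas phase, in electronic energy, between the reactant and the product, each at its lowest located minimum. Then stands a 0.4 kcal/mol reaction energy at M06-2X/6-31G(d)//B3LYP-D3(BJ)/def2-SVP in the gas phase, in electronic energy, between the reactant and the product, each at its lowest located minimum. The remaining pair opens with a -0.7 kcal/mol reaction energy at ωB97X-D/def2-SVP//B3LYP-D3(BJ)/def2-SVP in the gas phase, in electronic energy, between the reactant and the product, each at its lowest located minimum. It closes with a -0.4 kcal/mol reaction energy at ωB97X-D/def2-TZVP//B3LYP-D3(BJ)/def2-SVP in the gas phase, in electronic energy, between the reactant and the product, each at its lowest located minimum.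

B: Back to the barriers, in the same order of levels. What is each shift against the geometry's own level?

A: Set against B3LYP-D3(BJ)/def2-SVP, B3LYP-D3(BJ)/6-31G(d)//B3LYP-D3(BJ)/def2-SVP moves the barrier, counted from the reactant at its lowest located minimum, by 0.5 kcal/mol: the two values count as about the same; both barriers are in electronic energy in the gas phase. For the next level, set against B3LYP-D3(BJ)/def2-SVP, M06-2X/6-31G(d)//B3LYP-D3(BJ)/def2-SVP raises the barrier, counted from the reactant at its lowest located minimum, by 2.6 kcal/mol; both barriers are in electronic energy in the gas phase. Then the remaining pair: set against B3LYP-D3(BJ)/def2-SVP, ωB97X-D/def2-SVP//B3LYP-D3(BJ)/def2-SVP raises the barrier, counted from the reactant at its lowest located minimum, by 5.1 kcal/mol; both barriers are in electronic energy in the gas phase. Finally, set against B3LYP-D3(BJ)/def2-SVP, ωB97X-D/def2-TZVP//B3LYP-D3(BJ)/def2-SVP raises the barrier, counted from the reactant at its lowest located minimum, by 5.4 kcal/mol; both barriers are in electronic energy in the gas phase.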